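Exam question: follow the step `C=C[C:9]#[N+:8][O-:5].O=C(C(F)(F)F)[C:3]1=[CH:1]CCC1>>C=C[C:9]1=[N:8][O:5][C@H:1]2CCC[C@@:3]12C(=O)C(F)(F)F` along its path and state where its transition state lies, how high its barrier is and in what order the new bonds change.

Answer. In `C=C[C:9]#[N+:8][O-:5]`, C9 carries a vinyl group and stands in a triple bond to N8; N8 bears a formal positive charge and is bonded to O5, which bears a formal negative charge. In `O=C(C(F)(F)F)[C:3]1=[CH:1]CCC1`, the double bond C3-C1 lies in a five-membered ring of carbon atoms. C3 carries the carbonyl group, whose other side holds the trifluoromethyl group, while C1 carries one hydrogen and is joined to a methylene group of the ring.

Read off `C=C[C:9]1=[N:8][O:5][C@H:1]2CCC[C@@:3]12C(=O)C(F)(F)F`, two bonds form: C9-C3 joins the carbon with the vinyl group to the carbon with the carbonyl group, and O5-C1 joins the oxygen to the carbon with the hydrogen. C3-C1 drops to a single bond. C9-N8 is drawn triple on the left and double on the right. The atoms C9, N8, O5, C1 and C3 make up a new five-membered ring in the drawn product, and N8 and O5 carry no formal charge there. C3 is bonded to four carbon atoms in that product.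

As drawn, from left to right, this step is a 1,3-dipolar cycloaddition of a nitrile oxide to an alkene. The path runs in one stage.

For what comes next, here the level is B3LYP-D3(BJ)/def2-SVP in the gas phase, energies are told in electronic energy and a barrier is measured from the complex of the two partners, save where something else is named. The bond orders are of Wiberg's kind, in the IAO basis.

The atoms to watch on the path are C9 and C3, and O5 and C1: the point at 25% of the stretch of the path in which the bonds change has an electronic energy at B3LYP-D3(BJ)/def2-SVP in the gas phase of 12.5 kcal/mol above the complex of the two partners, with 2.42 Å for C9-C3 (bond order 0.12), 2.28 Å for O5-C1 (0.17).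

Where does the transition state lie? 39% of the stretch of the path in which the bonds change lies before the transition state. The two forming bonds have made 29% of their change in bond order at the transition state, on average: by that measure (under 40% early, over 60% late) it is early; where it lies on the way, in per cent of the stretch, is another measure.

How high is that transition state? The calculation gives a 14.4 kcal/mol barrier at B3LYP-D3(BJ)/def2-SVP in the gas phase, in electronic energy, above the complex of the two partners. Right beside it stands a 16.2 kcal/mol barrier at ωB97M-V/def2-TZVP//B3LYP-D3(BJ)/def2-SVP in the gas phase, in electronic energy, above the complex of the two partners.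

Which of the two new bonds has come further at the transition state? At the transition state, O5-C1 and C9-C3 are about equally far along.

Do C9-C3 and O5-C1 change together or one after the other? Along the path O5-C1 and C9-C3 change together.

At which point of the stretch does each new bond reach half of its change? O5-C1 reaches half of its change at 54% of the stretch of the path in which the bonds change, and C9-C3 reaches half of its change at 56% of that stretch.

The atom pairs to read next are again C9 with C3 and O5 with C1: the point at 77% of the stretch of the path in which the bonds change has an electronic energy at B3LYP-D3(BJ)/def2-SVP in the gas phase of 3.5 kcal/mol below the complex of the two partners, with 1.83 Å for C9-C3 (bond order 0.73), 1.78 Å for O5-C1 (0.69).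

At 77% of that stretch the path is not yet at its end: the energy there lies 25.3 kcal/mol above the minimum at the product end of the path. For the step as a whole, the calculation finds a reaction energy of -28.8 kcal/mol at B3LYP-D3(BJ)/def2-SVP in the gas phase, in electronic energy, between the minima at the two ends of the path. On the same geometries the more reliable ωB97M-V/def2-TZVP gives this step a reaction energy of -38.2 kcal/mol.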